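`C/[CH:5]=[C:4](N)\[C:6](N)=[CH:1]/O`

Let us begin with the ring of four atoms in which the bonds change: C1, C6, C4 and C5. In the reactant they are an open chain of two double bonds joined by a single bond, and in the product they are a cyclobutene. We draw the amino member as `C/[CH:5]=[C:4](N)\[C:6](N)=[CH:1]/O>>C[CH:5]1[CH:1](O)[C:6](N)=[C:4]1N`. C1-C5 forms and closes the ring. C6-C1 drops to a single bond, C4-C5 drops to a single bond, and C6-C4 rises to a double bond.

Now the one change. The amino member is `C/[CH:5]=[C:4](N)\[C:6](N)=[CH:1]/O`, the methyl member is `C/[CH:5]=[C:4](C)\[C:6](N)=[CH:1]/O`, and the two differ only in the group on C4. C4 is one of the four ring atoms. It takes no part in the new bond itself, and it is bonded directly to C5, which does. C1 carries the hydroxyl group in both members, C6 an amino group, C5 a methyl group.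

What does the swap on C4 do to the height of the saddle point? What does it do to C5, the neighbour that takes the new bond? Where does each step come out in energy?

For the energies we fix our convention: the level is B3LYP-D3/TZVP in the gas phase and the energies are given in electronic energy, unless something else is named; a barrier is counted from the reactant as the data set optimised it on its own. The energies are the RGD1 data set's own, at B3LYP-D3/TZVP; the set assigned each saddle point to its reaction with a trained classifier and reports no path followed from any of them at a DFT level; bond orders and charges are ours, at B3LYP-D3(BJ)/def2-SVP on the data set's geometries. For the climb the calculation gives that going from the methyl member to the amino member lowers the barrier in electronic energy at B3LYP-D3/TZVP in the gas phase (above the reactant as the data set optimised it on its own) by 1.7 kcal/mol, from 44.1 kcal/mol to 42.4 kcal/mol.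

We turn to the product side, where the calculation gives that the reaction energy in electronic energy at B3LYP-D3/TZVP in the gas phase (between the molecules of the two sides, each as the data set optimised it on its own) for the methyl member, 1.4 kcal/mol, is lower than that for the amino member, 4.4 kcal/mol.

Then we put the two saddle points side by side on the board. A word on our measures: the bond orders are of Wiberg's kind, in the IAO basis and the charges are IAO charges, at B3LYP-D3(BJ)/def2-SVP on the data set's geometries. On the position of each, the calculation finds that the transition state is central in both members. For the closing bond and its hydroxyl-bearing carbon, the calculation finds that the two members are about the same in the C1-C5 distance and the charge on C1, all at the transition state.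

That leaves the ring atom next to the varied group. According to the calculation, the charge on C5 at the transition state of the amino member, -0.20 e, is more negative than that at the transition state of the methyl member, -0.14 e.

Does the charge on C5 at the transition state go along with the barrier in this pair?

In this pair the lower barrier in electronic energy at B3LYP-D3/TZVP in the gas phase goes with the more negative charge on C5 at the transition state.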